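`C[N:8]=[N+:5]=[N-:9].CC[C:2](C(=O)OC)=[CH2:3]`

Note to self on the ring where everything happens: at the saddle point the reacting atoms N8, N5, N9, C2 and C3 make a ring of five atoms, with the ester carbonyl group s-cis to the reacting C2-C3 double bond. The partners are the azide `CN=[N+]=[N-]` and the alkene `C=C(CC)C(=O)OC`. With labels the step is `C[N:8]=[N+:5]=[N-:9].CC[C:2](C(=O)OC)=[CH2:3]>>CC[C@@:2]1(C(=O)OC)[N:9]=[N:5][N:8](C)[CH2:3]1`.

Reading the drawn structures: N8 carries the methyl group and N9 is the terminal nitrogen with the formal negative charge. C3 is the methylene end of the alkene; C2 bears the ethyl group and the ester group. N8-C3 forms and N9-C2 forms. C3-C2 drops to a single bond, and so does N8-N5. The product `CC[C@:2]1(C(=O)OC)[CH2:3][N:8](C)[N:5]=[N:9]1` is a ring holding three nitrogens and two carbons, with a stereocentre at C2.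

The saddle point and the minima on both sides were optimised at B3LYP-D3(BJ)/def2-SVP in the gas phase; every other level below is a single point on those geometries. Convention before any energy: energies are given in electronic energy at B3LYP-D3(BJ)/def2-SVP in the gas phase, unless something else is named, and a barrier is counted from the separated molecules.

How high is the climb at the geometry's own level, and what comes back on the product side? For the climb the optimisation yields a barrier in electronic energy above the separated molecules at B3LYP-D3(BJ)/def2-SVP in the gas phase that comes to 10.2 kcal/mol. On the product side stands a reaction energy of -27.1 kcal/mol in electronic energy between the separate, relaxed molecules of the two sides at B3LYP-D3(BJ)/def2-SVP in the gas phase.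

What does each of the other levels say about the same step? I go through them one after another, by name.

Next level, B3LYP/def2-SVP: on the same geometries the calculation has a barrier in electronic energy above the separated molecules at B3LYP/def2-SVP//B3LYP-D3(BJ)/def2-SVP in the gas phase that comes to 17.3 kcal/mol. As a shift, going from B3LYP-D3(BJ)/def2-SVP to B3LYP/def2-SVP//B3LYP-D3(BJ)/def2-SVP, in electronic energy in the gas phase, raises the barrier, counted from the separated molecules, by 7.1 kcal/mol. Its reaction side is a reaction energy of -20.3 kcal/mol in electronic energy between the separate, relaxed molecules of the two sides at B3LYP/def2-SVP//B3LYP-D3(BJ)/def2-SVP in the gas phase.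

Then B3LYP-D3(BJ)/6-31G(d): here comes a barrier in electronic energy above the separated molecules at B3LYP-D3(BJ)/6-31G(d)//B3LYP-D3(BJ)/def2-SVP in the gas phase that comes to 9.7 kcal/mol. Against the geometry's own level, going from B3LYP-D3(BJ)/def2-SVP to B3LYP-D3(BJ)/6-31G(d)//B3LYP-D3(BJ)/def2-SVP, in electronic energy in the gas phase, moves the barrier, counted from the separated molecules, by 0.5 kcal/mol, which counts as about the same.

Now the remaining three levels, again on the same geometries. For PBE0-D3(BJ)/def2-TZVP, going from B3LYP-D3(BJ)/def2-SVP to PBE0-D3(BJ)/def2-TZVP//B3LYP-D3(BJ)/def2-SVP, in electronic energy in the gas phase, raises the barrier, counted from the separated molecules, by 3.1 kcal/mol. With M06-2X/def2-TZVP I note a barrier in electronic energy above the separated molecules at M06-2X/def2-TZVP//B3LYP-D3(BJ)/def2-SVP in the gas phase that comes to 18.1 kcal/mol, and going from B3LYP-D3(BJ)/def2-SVP to M06-2X/def2-TZVP//B3LYP-D3(BJ)/def2-SVP, in electronic energy in the gas phase, raises the barrier, counted from the separated molecules, by 7.9 kcal/mol. For ωB97X-D/def2-TZVP, going from B3LYP-D3(BJ)/def2-SVP to ωB97X-D/def2-TZVP//B3LYP-D3(BJ)/def2-SVP, in electronic energy in the gas phase, raises the barrier, counted from the separated molecules, by 8.0 kcal/mol.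

What do these three give for the reaction energy? In the same order I note a reaction energy of -29.7 kcal/mol in electronic energy between the separate, relaxed molecules of the two sides at PBE0-D3(BJ)/def2-TZVP//B3LYP-D3(BJ)/def2-SVP in the gas phase, a reaction energy of -26.5 kcal/mol in electronic energy between the separate, relaxed molecules of the two sides at M06-2X/def2-TZVP//B3LYP-D3(BJ)/def2-SVP in the gas phase and a reaction energy of -27.2 kcal/mol in electronic energy between the separate, relaxed molecules of the two sides at ωB97X-D/def2-TZVP//B3LYP-D3(BJ)/def2-SVP in the gas phase.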